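Look at the reaction as drawn: `C[N:4]1[C:6](=[O:3])[C:5](=[O:1])[CH:7]=[C:9]1c1ccc(Cl)cc1>>C/[N:4]=[C:9](\c1ccc(Cl)cc1)[CH:7]=[C:5]=[O:1].[C-:6]#[O+:3]`. Which groups sit on the reacting atoms? N4 carries a methyl group and is bonded to C6 and C9 in the ring. C9, its neighbour, bears a para-chlorophenyl ring and is double-bonded to C7, which carries one hydrogen. C5 and C6 are carbonyl carbons bonded to each other, C5 with O1 and C6 with O3. As drawn, from left to right, this step is a loss of carbon monoxide from a pyrrole-2,3-dione to an imidoylketene.

What do you have on the left? One molecule, with a ring of five atoms: one nitrogen and four carbons. And on the right? Two molecules. The small one is carbon monoxide, made of C6 and O3. The other is an open chain, and you can read it from the methyl group on N4 through C9 and C7 to C5 and O1.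

Which bonds are gone? N4-C6 breaks and C6-C5 breaks, and these are the two ring bonds at C6. Which pairs of atoms are newly joined? None: every bond on the right links atoms already bonded on the left.

What happens between those atoms? N4-C9, a single bond in the ring, rises to a double bond. C7-C9 drops to a single bond. C5-C7 rises to a double bond, which gives C5 two double bonds, one to C7 and one to O1. N4 has two neighbours on the right, the methyl carbon and C9. C6-O3, drawn double on the left, is drawn triple on the right, with a formal negative charge on C6 and a formal positive charge on O3.

Electronic energies in the gas phase are used throughout; one set of geometries, optimised at B3LYP-D3(BJ)/def2-SVP, serves both levels; by reaction energy is meant the difference between the separate, relaxed molecules of the two sides. This step's reaction energy is 41.6 kcal/mol at B3LYP-D3(BJ)/def2-SVP and 30.6 kcal/mol at ωB97M-V/def2-TZVP; that is a shift of -11.0 kcal/mol. Within the class, over 226 counted steps, shifts run from -11.2 kcal/mol to -9.6 kcal/mol in eight cases of ten, with a median of -10.5 kcal/mol; this step, one of those counted, lies inside that span. As to a further step of the class, take 10.5 kcal/mol off the value at B3LYP-D3(BJ)/def2-SVP, and the result estimates its reaction energy at ωB97M-V/def2-TZVP, usually to within 0.9 kcal/mol, as far as that span reaches from the median; that margin is on the change of level alone. Worked on this step, 41.6 kcal/mol less 10.5 kcal/mol makes 31.1 kcal/mol, against 30.6 kcal/mol at ωB97M-V/def2-TZVP, a gap of 0.5 kcal/mol, inside the margin.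

How often such an estimate holds was counted on some computed cases of the class; for further cases it may hold less often.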